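`C=C[N:3]=[N+:7]=[N-:5].CC(=O)OCC[C:8]#[CH:4]>>C=C[n:3]1[n:7][n:5][c:8](CCOC(C)=O)[cH:4]1`

`C=C[N:3]=[N+:7]=[N-:5].FC[C:8]#[CH:4]>>C=C[n:3]1[n:7][n:5][c:8](CF)[cH:4]1`

Each of the two reactions drawn here, read from left to right, is a 1,3-dipolar cycloaddition of an azide to an alkyne.

Both reactions start from the same azide, vinyl azide, and in both the partner is a terminal alkyne. The azide chain runs N3, N7, N5: N3 carries the vinyl group, N7 is the central nitrogen and N5 the terminal one. In each alkyne, C4 carries the hydrogen and C8 the side chain, which begins with a methylene carbon bonded to C8. Two bonds form, the same in both reactions: N3-C4 and N5-C8. No bond breaks as drawn, and the C4-C8 triple bond of the alkyne stands as a ring bond in the product. The one change lies on the methylene carbon bonded to C8. In the acetoxymethyl member, that carbon carries an acetoxymethyl group, a further methylene bearing the oxygen of an acetate ester; in the fluoro member, it carries a fluorine atom. In each case one atom separates the group from C8, a carbon that receives a new bond. Each product holds a five-membered triazole ring with three adjacent nitrogens. In that ring, N3 keeps the vinyl group, C4 keeps its hydrogen and C8 bears the side chain.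

Electronic energy and the gas phase apply to every barrier here; no lower barrier is named where the two lie within 1.0 kcal/mol; for either member a barrier is the height above the separated molecules; one set of geometries, from B3LYP-D3(BJ)/def2-SVP, serves both levels.

The acetoxymethyl member's barrier stands at 14.2 kcal/mol and the fluoro member's at 12.2 kcal/mol at B3LYP-D3(BJ)/def2-SVP, a gap of 2.0 kcal/mol with the fluoro member as the lower.

At ωB97M-V/def2-TZVP, the acetoxymethyl member has a barrier of 20.6 kcal/mol and the fluoro member one of 18.4 kcal/mol, a gap of 2.2 kcal/mol with the fluoro member as the lower.

Set against B3LYP-D3(BJ)/def2-SVP, ωB97M-V/def2-TZVP moves the acetoxymethyl member's barrier by +6.4 kcal/mol and the fluoro member's by +6.2 kcal/mol; the gap between the two, counted as the fluoro member's barrier less the acetoxymethyl member's, changes from -2.0 kcal/mol to -2.2 kcal/mol, by 0.2 kcal/mol.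

With 420 pairs of 327 reactions of this class counted, barriers move by 6.0 kcal/mol in the median, gaps by 0.4 kcal/mol, each taken without its sign; in eight of ten pairs the gap moves by 0.7 kcal/mol at most; the order that is called at B3LYP-D3(BJ)/def2-SVP, in 226 pairs, stands at ωB97M-V/def2-TZVP in 192, is turned round in 1 and is too close to call in 33; the count takes in this pair too.

For a further pair of this class, the gap at B3LYP-D3(BJ)/def2-SVP carries over to ωB97M-V/def2-TZVP as it is, within 0.7 kcal/mol in eight cases of ten; a barrier by itself moves by 6.0 kcal/mol in the median, at least twice as far as a gap (0.4 kcal/mol); these numbers leave aside how near either level comes to the truth.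

For this pair the gap's move is 0.2 kcal/mol: within the 0.7 kcal/mol that covers eight cases of ten; and the order stands: the lower barrier is the fluoro member's at B3LYP-D3(BJ)/def2-SVP and at ωB97M-V/def2-TZVP.

How often such an estimate holds was counted on some computed cases of the class; for further cases it may hold less often.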